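Read from the drawn structures, the two partners of this case are an ylide-type molecule, `CC(=O)[N-:4][N+:7](C)=[CH2:9]`, and a terminal alkyne, `C[C:3]#[CH:1]`. In the former, N4 bears the formal negative charge and an acetyl group; its neighbour N7 bears the formal positive charge and a methyl group, and is drawn with a double bond to the unsubstituted methylene carbon C9. In the alkyne, C3 carries a methyl group and C1 carries only hydrogen. The product, `CC(=O)[N:4]1[N:7](C)[CH2:9][C:3](C)=[CH:1]1`, is a ring of five atoms. Two new bonds close it: C9-C3 forms and N4-C1 forms. The methyl-bearing alkyne carbon is thus joined to the methylene end, and the hydrogen-bearing carbon to the acylated nitrogen. Along the way C9-N7 drops to a single bond, the triple bond of the alkyne remains as the ring's double bond, and both formal charges vanish.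

The structures say which bonds change; they do not say what the change costs. How high is the saddle point above the two free molecules? And how far does that number depend on the level at which the energy is evaluated, when the structures themselves are kept? A convention comes before any energy: the level is B3LYP-D3(BJ)/def2-SVP in the gas phase and the energies are given in electronic energy, unless something else is named; a barrier is counted from the separated molecules. All structures of this case were optimised there, and the remaining levels are single points on them.

For the step as optimised, the calculation gives an 8.7 kcal/mol barrier in electronic energy above the separated molecules at B3LYP-D3(BJ)/def2-SVP in the gas phase. Taking the other levels by name, the related one comes next, with a 15.4 kcal/mol barrier in electronic energy above the separated molecules at B3LYP/6-31G(d)//B3LYP-D3(BJ)/def2-SVP in the gas phase. The two levels with the triple-zeta basis set complete the series. One of them yields a 13.3 kcal/mol barrier in electronic energy above the separated molecules at M06-2X/def2-TZVP//B3LYP-D3(BJ)/def2-SVP in the gas phase. The other yields a 14.1 kcal/mol barrier in electronic energy above the separated molecules at ωB97X-D/def2-TZVP//B3LYP-D3(BJ)/def2-SVP in the gas phase.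

The reaction energies are a separate matter, taken in the same order of levels. The geometry's own level has a reaction energy of -63.5 kcal/mol in electronic energy between the separate, relaxed molecules of the two sides at B3LYP-D3(BJ)/def2-SVP in the gas phase. The single points return a reaction energy of -56.9 kcal/mol in electronic energy between the separate, relaxed molecules of the two sides at B3LYP/6-31G(d)//B3LYP-D3(BJ)/def2-SVP in the gas phase, then a reaction energy of -59.1 kcal/mol in electronic energy between the separate, relaxed molecules of the two sides at M06-2X/def2-TZVP//B3LYP-D3(BJ)/def2-SVP in the gas phase, and finally a reaction energy of -62.4 kcal/mol in electronic energy between the separate, relaxed molecules of the two sides at ωB97X-D/def2-TZVP//B3LYP-D3(BJ)/def2-SVP in the gas phase.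

What remains is the size of each departure in the barrier from the geometry's own level, for this one saddle point and for nothing beyond it. Set against B3LYP-D3(BJ)/def2-SVP, B3LYP/6-31G(d)//B3LYP-D3(BJ)/def2-SVP raises the barrier, counted from the separated molecules, by 6.7 kcal/mol, both in electronic energy in the gas phase. Set against B3LYP-D3(BJ)/def2-SVP, M06-2X/def2-TZVP//B3LYP-D3(BJ)/def2-SVP raises the barrier, counted from the separated molecules, by 4.6 kcal/mol, both in electronic energy in the gas phase. Set against B3LYP-D3(BJ)/def2-SVP, ωB97X-D/def2-TZVP//B3LYP-D3(BJ)/def2-SVP raises the barrier, counted from the separated molecules, by 5.4 kcal/mol, both in electronic energy in the gas phase.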